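`O=[C:1]1[CH2:9][C@@H:8](c2cccc(C(F)(F)F)c2)[O:3]1>>O=[C:1]=[CH2:9].FC(F)(F)c1cccc([CH:8]=[O:3])c1` and `CCC[C@H:8]1[CH2:9][C:1](=O)[O:3]1>>CCC[CH:8]=[O:3].O=[C:1]=[CH2:9]`.

The pair shown is made of two reactions of a single class: each time, from left to right as drawn, a [2+2] cycloreversion of a beta-lactone to a ketene and a carbonyl compound.

In the 3-(trifluoromethyl)phenyl member and the propyl member alike, the left-hand side is one molecule, a beta-lactone with a four-membered ring, and the right-hand side is two molecules, a ketene and a carbonyl compound. The ring of the beta-lactone runs through the same labelled atoms in both members: the carbonyl carbon C1 is bonded to the methylene carbon C9 and to the ring oxygen O3, and C8 is bonded to C9 and to O3. On the right-hand side, C1 and C9 belong to the ketene, and C8 and O3 belong to the carbonyl compound. The bonds C9-C8 and O3-C1 break. C9-C1 rises to a double bond, and C8-O3 rises to a double bond.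

The one group that is changed is the group on C8, an atom whose bonds change. It is a 3-(trifluoromethyl)phenyl group in the 3-(trifluoromethyl)phenyl member and a propyl group in the propyl member. On the left-hand side it is a ring substituent of the beta-lactone, bonded directly to C8. On the right-hand side it is bonded to C8 as the carbon of the new carbonyl group, and the ketene carries no part of it. In the 3-(trifluoromethyl)phenyl member, the trifluoromethyl group stands further off, on the phenyl ring.

Which member has the lower, that is the more negative, reaction energy is said only for differences above 1.0 kcal/mol; the reaction energies compared are electronic ones, from the single level B3LYP-D3(BJ)/def2-SVP; a reaction energy is, for both members, the difference between the separate, relaxed molecules of the two sides, left-hand side subtracted from right-hand side; structures are not part of the comparison: reactants and products are the gas-phase ones in both media.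

For the reaction energy in the gas phase the calculation returns 26.9 kcal/mol for the 3-(trifluoromethyl)phenyl member and 30.9 kcal/mol for the propyl member: the 3-(trifluoromethyl)phenyl member is lower in reaction energy by 4.0 kcal/mol.

Taken in a conductor-like polarizable continuum model of acetonitrile, the reaction energy is 27.5 kcal/mol in the 3-(trifluoromethyl)phenyl member's case and 31.3 kcal/mol in the propyl member's; the difference comes to 3.8 kcal/mol, and the lower value belongs to the 3-(trifluoromethyl)phenyl member.

The difference, the propyl member's reaction energy less the 3-(trifluoromethyl)phenyl member's, is itself a reaction energy: that of a formal exchange, the propyl member's reaction run forwards and the 3-(trifluoromethyl)phenyl member's run backwards.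

The shifts from the gas phase to the conductor-like model of acetonitrile are +0.6 kcal/mol (the 3-(trifluoromethyl)phenyl member) and +0.4 kcal/mol (the propyl member): the difference goes from +4.0 kcal/mol to +3.8 kcal/mol, a change of 0.2 kcal/mol.

For 170 counted pairs from 138 reactions of the class, a reaction energy shifts by 0.4 kcal/mol in the median, a difference by 0.5 kcal/mol (sizes only); eight in ten differences change by 1.0 kcal/mol at most; of 136 pairs with a lower member in the gas phase, that member is still the lower in the conductor-like model of acetonitrile in 129, the other one in none, and the call is too close in 7; this pair is one of the pairs counted for the class.

For a pair of the class that was not counted, the difference in the conductor-like model of acetonitrile can be put equal to the one in the gas phase, a rule that is off by 1.0 kcal/mol or less eight times out of ten; of the 136 ranked pairs the ranking survives in 129; for a single reaction energy the median shift, 0.4 kcal/mol, is not above the 0.5 kcal/mol by which a difference changes; whether the continuum model is right in itself, these counts do not say.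

This pair: a change of 0.2 kcal/mol in the difference, within the 1.0 kcal/mol that covers eight pairs in ten; the 3-(trifluoromethyl)phenyl member stays the lower member, in the gas phase and in the conductor-like model of acetonitrile.

How often such an estimate holds was counted on some computed cases of the class; for further cases it may hold less often.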